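The forecaster could see the structures and the bonds that change, and it could see no number from the calculation. The step as drawn is `FC(F)[S@@:9]([S:5][CH3:7])=[O:1]>>[CH2:7]=[S:5].FC(F)[S:9][OH:1]`. As drawn, from left to right, this step is a syn elimination of a thiosulfinate over five centres, giving a thiocarbonyl compound and a sulfenic acid.

Start with the left side. S9 carries O1, S5 and the difluoromethyl group, and S5 links S9 to the methyl carbon C7, which carries H7. Read from O1 along the drawn bonds, the chain runs through S9, S5 and C7 to H7, so a bond from H7 to O1 closes a ring of five atoms. The H7-C7 bond breaks, the H7-O1 bond forms and the S5-S9 bond breaks. C7-S5 rises to a double bond, and S9-O1 drops to a single bond.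

The forecaster reasoned that O1 would act as an internal base and would take up H7. The forecaster argued that the long, weak S5-S9 bond should lower the barrier. It thought that the lone pairs on S5 should help that cleavage. The forecaster judged that the difluoromethyl group on S9 would make O1 a weaker base. It reasoned that the unstable thiocarbonyl product would keep the step from being strongly downhill. It guessed a figure for the barrier from that balance. The forecaster pictured H7-O1 as still stretched at the transition state. It pictured S5-S9 at that point as weakened and still present. The forecaster expected the breaking and forming to be partial and roughly synchronous, and it concluded that the transition state would sit centrally on the path.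

Now the computed structure. A single imaginary frequency of 1210i cm-1 marks the saddle point, and the path has a single stage. Of the stretching of the three forming and breaking bonds in the imaginary mode, H7-O1 makes up 48%, and of the stretching of the three forming and breaking bonds in the imaginary mode, H7-C7 makes up 52%. Beside those two, of the stretching of the three forming and breaking bonds in the imaginary mode, S5-S9 makes up 0%.

Take the hydrogen next. On the carbon side, the path begins with an H7-C7 distance of 1.11 Å at the reactant end of the path, and the saddle point has an H7-C7 distance of 1.40 Å at the transition state. On the oxygen side, the path ends with an H7-O1 distance of 0.99 Å at the product end of the path, and the saddle point shows an H7-O1 distance of 1.20 Å at the transition state. The forecast of 1.30 Å for H7-O1 was 0.10 Å too long, which counts as a hit.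

The sulfur pair comes next, with an S5-S9 distance of 2.21 Å at the reactant end of the path and an S5-S9 distance of 2.59 Å at the transition state. For that distance, the forecast of 2.60 Å for S5-S9 was 0.01 Å too long, which counts as a hit.

Now the energy. What follows is free energy (low modes after Grimme, 1 atm) at ωB97M-V/def2-TZVP on geometries from B3LYP-D3(BJ)/def2-SVP in the gas phase, with each barrier counted from the minimum at the reactant end of the path, wherever nothing else is named. The step as a whole comes to a reaction energy of 17.5 kcal/mol in free energy (low modes after Grimme, 1 atm) between the minima at the two ends of the path at ωB97M-V/def2-TZVP//B3LYP-D3(BJ)/def2-SVP in the gas phase. For the climb to the saddle point, the calculation gives a barrier of 24.8 kcal/mol in free energy (low modes after Grimme, 1 atm) above the minimum at the reactant end of the path at ωB97M-V/def2-TZVP//B3LYP-D3(BJ)/def2-SVP in the gas phase. The blind forecast of 28.0 kcal/mol for the barrier in free energy (low modes after Grimme, 1 atm) above the minimum at the reactant end of the path at ωB97M-V/def2-TZVP//B3LYP-D3(BJ)/def2-SVP in the gas phase was 3.2 kcal/mol too high.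

That leaves the look of the saddle point, and for this the bonds and atoms of the ring need a closer reading. Charges are IAO charges and bond orders are Wiberg bond orders in the IAO basis, at B3LYP-D3(BJ)/def2-SVP. The three bonds drawn as forming or breaking show an H7-C7 bond order of 0.41 at the transition state, an H7-O1 bond order of 0.48 and an S5-S9 bond order of 0.40. The other two bonds of the ring show a C7-S5 bond order of 1.42 and an S9-O1 bond order of 1.09.

The oxygen carries a charge of -0.78 e on O1 at the reactant end of the path and a charge of -0.63 e on O1 at the transition state. Its neighbour in the ring carries a charge of 0.92 e on S9 at the reactant end of the path and a charge of 0.64 e on S9 at the transition state.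

Along the path H7-C7 and H7-O1 change together. The three forming and breaking bonds have made 57% of their change in bond order on average at the transition state, and H7-O1, H7-C7 and S5-S9 are about equally far along at the transition state. The bond changes give a synchronicity of 0.98 at the transition state. As to the place of the saddle point on the path, the blind forecast that the transition state would be central holds: the transition state is central.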